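`CC[C:1]#[N+:9][O-:2].CC/[CH:6]=[CH:3]/C=O>>CC[C:1]1=[N:9][O:2][C@H:3](C=O)[C@H:6]1CC`

`[CH:1]#[N+:9][O-:2].CC/[CH:6]=[CH:3]/C=O>>CC[C@@H:6]1[CH:1]=[N:9][O:2][C@H:3]1C=O`

The pair shown is made of two reactions of a single class: from left to right as drawn, a 1,3-dipolar cycloaddition of a nitrile oxide to an alkene each time.

Both reactions start from one and the same alkene, whose double bond C6-C3 carries an ethyl group on C6 and an aldehyde group on C3. Its partner on the left-hand side is a nitrile oxide with the atoms C1, N9 and O2 in a row, in which C1 and N9 share a triple bond, N9 bears a formal positive charge and O2 a formal negative charge. On the right-hand side of each reaction stands one molecule, a five-membered ring of C1, N9, O2, C3 and C6. The bonds C1-C6 and O2-C3 are new in it, and these two close the ring. C6-C3 drops to a single bond, C1-N9 is a double bond on the right-hand side, and the formal charges on N9 and O2 are gone. The ethyl member and the hydrogen member differ in one group, and it sits on C1. In the ethyl member's nitrile oxide C1 bears an ethyl group, in the hydrogen member's a hydrogen atom. On the right-hand side that group stands on C1, the ring carbon double-bonded to N9, so on both sides of each member it sits directly on an atom whose bonds change.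

Either member's reaction energy is a difference between the separate, relaxed molecules of the two sides: right-hand side less left-hand side; lower means more negative or less positive, and a lower member is named only where the two differ by more than 1.0 kcal/mol; only the level changes; the reaction energies stay electronic and in the gas phase; the structures of reactants and products were optimised once, at B3LYP-D3(BJ)/def2-SVP, and both levels use them. At B3LYP/def2-SVP the ethyl member shows a reaction energy of -29.2 kcal/mol, the hydrogen member one of -31.5 kcal/mol; the difference comes to 2.3 kcal/mol, and the lower value belongs to the hydrogen member. For the reaction energy at B3LYP-D3(BJ)/def2-SVP the calculation returns -37.5 kcal/mol for the ethyl member and -36.8 kcal/mol for the hydrogen member: a difference of 0.7 kcal/mol, too close to call. Run the hydrogen member's reaction forwards and the ethyl member's backwards, on paper: the energy of that exchange is the hydrogen member's reaction energy less the ethyl member's. The ethyl member's reaction energy shifts by -8.3 kcal/mol between B3LYP/def2-SVP and B3LYP-D3(BJ)/def2-SVP; the hydrogen member's shifts by -5.3 kcal/mol: the difference goes from -2.3 kcal/mol to +0.7 kcal/mol, a change of 3.0 kcal/mol. Within the class (865 counted pairs from 961 reactions), a pair's difference changes by a median of 0.6 kcal/mol, against 7.4 kcal/mol for a reaction energy alone, both as sizes; in eight pairs out of ten the change is 1.3 kcal/mol or less; a lower member can be named at B3LYP/def2-SVP in 597 pairs: at B3LYP-D3(BJ)/def2-SVP the same member is lower in 528, the other in 8, and the call is too close in 61; this pair was itself counted. Looking ahead to the next pair of this class, the difference at B3LYP-D3(BJ)/def2-SVP can be put equal to the one at B3LYP/def2-SVP, a rule that is off by 1.3 kcal/mol or less eight times out of ten; in 528 of the 597 ranked pairs the lower member stays the same; the 0.6 kcal/mol of a difference compares with 7.4 kcal/mol for a reaction energy on its own: at least double; what is measured is the change of level, not the error of either level. The rule, applied to this pair, misses by 3.0 kcal/mol, outside the 1.3 kcal/mol allowed; and a ranking is possible at B3LYP/def2-SVP (the hydrogen member lower) but not at B3LYP-D3(BJ)/def2-SVP.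

How often such an estimate holds was counted on some computed cases of the class; for further cases it may hold less often.

For steps of this kind the more reliable ωB97M-V/def2-TZVP puts the reaction energy about 7 kcal/mol lower than B3LYP-D3(BJ)/def2-SVP does.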